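`N#C[C:2]1(C#N)[CH2:3][N:9]1c1ccc(Cl)cc1`

Two cyano groups sit on C2 in the reaction as drawn, `N#C[C:2]1(C#N)[CH2:3][N:9]1c1ccc(Cl)cc1>>N#C[C-:2](C#N)[N+:9](c1ccc(Cl)cc1)=[CH2:3]`, and that carbon bears no hydrogen. Its neighbour C3 is a plain methylene, with two hydrogens and no other group. N9 is bonded to both of these carbons and bears a phenyl ring, with a chlorine para to the nitrogen. The starting molecule is a three-membered ring of two carbons and one nitrogen, and it carries no formal charge. One molecule goes in and one comes out, with no partner taking part. The one bond that breaks is C2-C3, the ring bond between the carbon with the cyano groups and the methylene, and the three-membered ring opens there. What is new in the product sits on the same three atoms. N9-C3 rises to a double bond, and C3 becomes a methylene end. N9 now bears a formal positive charge, and C2 bears a formal negative charge.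

A card (the numbers of one class's reactions, counted together) of this reaction's class rests on 49 reactions that we have computed ourselves; each is, as drawn, a ring opening of an aziridine to an azomethine ylide; they all start from an aziridine-2,2-dicarbonitrile with an aryl or hetaryl group on nitrogen. Measured from the minimum at the reactant end of the path, every barrier here is an electronic energy at ωB97M-V/def2-TZVP//B3LYP-D3(BJ)/def2-SVP in the gas phase. Eight of ten barriers of the card lie between 32.1 kcal/mol and 33.5 kcal/mol; the median is 32.6 kcal/mol. Estimating each member by the median of all the others gives a mean absolute error of 0.6 kcal/mol, and 98% of the members come out within two kcal/mol. Without this reaction in the count the card's median, its estimate, is 32.6 kcal/mol. 32.6 kcal/mol is the barrier from this reaction's own calculation. Among the card's barriers this one lies inside the span that holds eight of ten. The estimate came out exactly right, to the tenth; the card's mean error is 0.6 kcal/mol. At the saddle point, the card has C2-C3 between 2.00 Å and 2.02 Å in eight of ten reactions and estimates 2.01 Å; calculated: 2.00 Å.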